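Look with me at the two molecules as drawn, `CS[CH:1]=[C:4]=O` and `C1CO[CH:9]=[CH:2]C1`. What sits on the reacting atoms? C1 carries a methylthio group and a hydrogen, and it is double-bonded to C4, which is also double-bonded to an oxygen. In the other molecule C9 and C2 share a double bond inside a six-membered ring; C9 is bonded to the ring oxygen, C2 to a ring methylene group.

Now the product, `CS[C@@H:1]1[C:4](=O)[C@H:9]2OCCC[C@@H:2]12`. What has to happen? C1-C2 forms and C4-C9 forms. C1-C4 drops to a single bond, and C9-C2 drops to a single bond. The product as drawn holds a four-membered ring joined to the six-membered one. The carbonyl oxygen is still bonded to C4 and the methylthio group to C1.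

You now have the bookkeeping of bonds. How high is the barrier, and how much energy is set free? Before any number, the convention: energies are given in electronic energy at B3LYP-D3(BJ)/def2-SVP in the gas phase, unless something else is named, and a barrier is counted from the separated molecules. The saddle point and the minima on both sides were optimised there, and every other level named below is a single point on those structures.

With its own geometries the step has a barrier in electronic energy above the separated molecules at B3LYP-D3(BJ)/def2-SVP in the gas phase that comes to 19.7 kcal/mol. The balance between the two sides is a reaction energy in electronic energy between the separate, relaxed molecules of the two sides at B3LYP-D3(BJ)/def2-SVP in the gas phase that comes to -19.9 kcal/mol.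

How far does the number differ from level to level? Take the levels by name, one after another. The nearest relative in name comes next, and the calculation gives a barrier in electronic energy above the separated molecules at B3LYP/6-31G(d)//B3LYP-D3(BJ)/def2-SVP in the gas phase that comes to 25.4 kcal/mol. As for the shift, in electronic energy in the gas phase, the change from B3LYP-D3(BJ)/def2-SVP to B3LYP/6-31G(d)//B3LYP-D3(BJ)/def2-SVP raises the barrier, counted from the separated molecules, by 5.7 kcal/mol. For the two sides you get a reaction energy in electronic energy between the separate, relaxed molecules of the two sides at B3LYP/6-31G(d)//B3LYP-D3(BJ)/def2-SVP in the gas phase that comes to -14.1 kcal/mol.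

What about the third level? Here the step shows a barrier in electronic energy above the separated molecules at M06-2X/6-311+G(d,p)//B3LYP-D3(BJ)/def2-SVP in the gas phase that comes to 25.3 kcal/mol. Set against the starting level, in electronic energy in the gas phase, the change from B3LYP-D3(BJ)/def2-SVP to M06-2X/6-311+G(d,p)//B3LYP-D3(BJ)/def2-SVP raises the barrier, counted from the separated molecules, by 5.6 kcal/mol. Its balance is a reaction energy in electronic energy between the separate, relaxed molecules of the two sides at M06-2X/6-311+G(d,p)//B3LYP-D3(BJ)/def2-SVP in the gas phase that comes to -20.6 kcal/mol.

One level remains. The single points yield a barrier in electronic energy above the separated molecules at ωB97X-D/def2-TZVP//B3LYP-D3(BJ)/def2-SVP in the gas phase that comes to 27.1 kcal/mol. The two sides are separated by a reaction energy in electronic energy between the separate, relaxed molecules of the two sides at ωB97X-D/def2-TZVP//B3LYP-D3(BJ)/def2-SVP in the gas phase that comes to -19.5 kcal/mol. And the shift? In electronic energy in the gas phase, the change from B3LYP-D3(BJ)/def2-SVP to ωB97X-D/def2-TZVP//B3LYP-D3(BJ)/def2-SVP raises the barrier, counted from the separated molecules, by 7.4 kcal/mol.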